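Begin with the bonds that form and break, and keep the drawing in front of you while you do: `[Au+:3]<-1(<-[C:1]2N(c3c(C)cccc3C)C=CN2c2c(C)cccc2C)<-[C:2](C)#[C:5]1c1ccc(/C=N/NC(=O)c2nccnc2)cc1[NH2:4]>>[Au:3](<-[C:1]1N(c2c(C)cccc2C)C=CN1c1c(cccc1C)C)[C:5]1=[C:2]([NH2+:4]c2c1ccc(c2)/C=N/NC(c1cnccn1)=O)C`. In the drawing C2-N4 forms, and Au3-C2 breaks. What happens here is the attack of an ortho heteroatom on an aryl alkyne bound to gold. Arrows in the drawing mark atoms through which ligands lend electrons to the metal, and arrows from neighbouring carbons stand for one side-on hold. Energies and coordinates were obtained with OrbMol v2, a neural network potential.

What sits on the metal? At the start Au3 bears a dixylyl imidazolylidene carbene. The other partner is the alkyne, held through C2 and C5. C2 carries a methyl group, and C5 carries a benzene ring. On that ring the amino group with N4 sits on the carbon next to the one bearing C5, and another ring carbon bears an acyl hydrazone chain that ends in a pyrazine ring. Now read the final form in the same way. Au3 keeps the carbene and holds C5 alone. N4 keeps both its hydrogens and sits in a five-membered ring with C2, C5 and two carbons of the benzene ring, and C2 still carries its methyl group.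

The drawing leaves the shape open, and you can ask about it point by point. How far has N4 come on its way to C2? C2-N4 is 2.31 Å at the saddle and 1.52 Å at the end. Does the gold let go of C2 in step with that? Au3-C2 moves from 2.24 Å at the start to 2.70 Å in the transition structure and to 3.07 Å at the end. What happens at C5, the carbon the metal keeps? Au3-C5 passes from 2.23 Å at the start to 2.08 Å at the transition state and to 2.04 Å at the end. What of the alkyne link itself? At the transition state C5-C2 comes to 1.26 Å; it is 1.23 Å at the start and 1.33 Å at the end. How does the metal swing relative to that link? The angle Au3-C5-C2 moves from 75° through 105° at the transition state to 129°. And the line through the carbene carbon, the metal and C5? At the saddle point the angle C1-Au3-C5 is 174°, at the end 175°. What does the whole complex carry? The whole is a cation with one charge, computed without a counterion.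

Now the energies. OrbMol v2 approximates ωB97M-V/def2-TZVPD; a small network taught at that level on similar steps corrected the electronic energies. Zero-point energy is left out of the electronic energies. The zero is the starting minimum, in gas-phase electronic energy. The step carries an activation barrier of 14.2 kcal/mol. A single initial conformer underlies the barrier. Counted from the start, the final form is 7.3 kcal/mol lower. From the final form you face a return barrier of 21.5 kcal/mol. The remaining steps of the cycle were left out.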